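Look at the board: `N#CC[C:3](CC#N)=[S+:7][O-:5].c1coc(C[C:1]#[CH:8])n1>>N#CC[C:3]1(CC#N)[S:7][O:5][CH:8]=[C:1]1Cc1ncco1`. C3 carries two cyanomethyl groups and a double bond to S7, and S7 bears the positive charge with O5, the negative end, attached to it. On the other partner C8 is the terminal alkyne carbon with its hydrogen, and C1 carries a methylene group that leads to the oxazole ring. The step drawn here, read from left to right, is a 1,3-dipolar cycloaddition of a sulfine (a thiocarbonyl oxide) to an alkyne. We draw two new bonds, C3-C1 and O5-C8, and they close a five-membered ring of C3, S7, O5, C8 and C1. In the product C3-S7 drops to a single bond and C1-C8 stands as the ring double bond.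

What should the barrier look like from these structures alone? The forecaster reasoned that the two cyanomethyl groups would withdraw electrons a little from the dipole. The forecaster judged that the alkyne would behave as an ordinary alkyl-substituted terminal alkyne. The forecaster argued that joining C3 to the internal carbon C1 would push the barrier up. The forecaster concluded that the step would behave like an unactivated cycloaddition with an alkyne. The forecaster reasoned that giving up a weak carbon-sulfur pi bond and a charge-separated dipole for two new single bonds should release energy. The forecaster expected the weak sulfur-oxygen single bond of the ring to hold that release back.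

Now the convention for the board: energies are given in electronic energy at ωB97M-V/def2-TZVP//B3LYP-D3(BJ)/def2-SVP in the gas phase, unless something else is named, and a barrier is counted from the separated molecules. In the calculation the saddle point stands at a barrier of 20.3 kcal/mol in electronic energy above the separated molecules at ωB97M-V/def2-TZVP//B3LYP-D3(BJ)/def2-SVP in the gas phase. The blind forecast of 22.0 kcal/mol for the barrier in electronic energy above the separated molecules at ωB97M-V/def2-TZVP//B3LYP-D3(BJ)/def2-SVP in the gas phase came out 1.7 kcal/mol too high, which counts as a hit.

Now we walk through the kinds of energy. Zero-point energy is the vibrational energy that a molecule keeps even in its lowest state. With that term we write a barrier of 21.5 kcal/mol in electronic energy with zero-point energy above the separated molecules at ωB97M-V/def2-TZVP//B3LYP-D3(BJ)/def2-SVP in the gas phase. Enthalpy gives a barrier of 20.9 kcal/mol in enthalpy above the separated molecules at ωB97M-V/def2-TZVP//B3LYP-D3(BJ)/def2-SVP in the gas phase. Free energy brings a barrier of 35.6 kcal/mol in free energy (harmonic, 1 atm) above the separated molecules at ωB97M-V/def2-TZVP//B3LYP-D3(BJ)/def2-SVP in the gas phase. Treating the low modes after Grimme, we write a barrier of 36.2 kcal/mol in free energy (low modes after Grimme, 1 atm) above the separated molecules at ωB97M-V/def2-TZVP//B3LYP-D3(BJ)/def2-SVP in the gas phase. The other standard state gives a barrier of 33.7 kcal/mol in free energy (harmonic, 1 M) above the separated molecules at ωB97M-V/def2-TZVP//B3LYP-D3(BJ)/def2-SVP in the gas phase and a barrier of 34.3 kcal/mol in free energy (low modes after Grimme, 1 M) above the separated molecules at ωB97M-V/def2-TZVP//B3LYP-D3(BJ)/def2-SVP in the gas phase.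

So far every count starts at the separated molecules. Now we start at the complex, where the calculation has a barrier of 30.7 kcal/mol in electronic energy above the complex of the two partners at ωB97M-V/def2-TZVP//B3LYP-D3(BJ)/def2-SVP in the gas phase. The same zero in free energy has a barrier of 34.2 kcal/mol in free energy (harmonic, 1 atm) above the complex of the two partners at ωB97M-V/def2-TZVP//B3LYP-D3(BJ)/def2-SVP in the gas phase. How far apart do the two zeros lie? Counted from the complex of the two partners the barrier in electronic energy at B3LYP-D3(BJ)/def2-SVP in the gas phase is 15.0 kcal/mol higher than counted from the separated molecules. One caution: in a basis of this size each partner borrows the other's basis functions once the two are close, which lowers the complex and the transition state by a few kcal/mol against the separated molecules (basis-set superposition).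

Where does the step lead? The step has a reaction energy in electronic energy between the minima at the two ends of the path at ωB97M-V/def2-TZVP//B3LYP-D3(BJ)/def2-SVP in the gas phase that comes to -45.5 kcal/mol. The calculation also finds a reaction energy in electronic energy between the minima at the two ends of the path at B3LYP-D3(BJ)/def2-SVP in the gas phase that comes to -53.1 kcal/mol. We also note a reaction energy in electronic energy between the separate, relaxed molecules of the two sides at ωB97M-V/def2-TZVP//B3LYP-D3(BJ)/def2-SVP in the gas phase that comes to -56.0 kcal/mol. The blind forecast of -40.0 kcal/mol for the reaction energy in electronic energy between the separate, relaxed molecules of the two sides at ωB97M-V/def2-TZVP//B3LYP-D3(BJ)/def2-SVP in the gas phase came out 16.0 kcal/mol too high.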